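`c1ccc(O[C:4]([CH:7]=[C:2]=[O:3])=[O:10])cc1.CC[CH:1]=[O:9]>>CC[C@@H:1]1[O:10][C:4](Oc2ccccc2)=[CH:7][C:2](=[O:3])[O:9]1`

`c1ccc(O[C:4]([CH:7]=[C:2]=[O:3])=[O:10])cc1.[CH2:1]=[O:9]>>c1ccc(O[C:4]2=[CH:7][C:2](=[O:3])[O:9][CH2:1][O:10]2)cc1`

One class holds both reactions shown: taken from left to right as drawn, either one is a [4+2] cycloaddition of an alpha-oxoketene with a carbonyl compound to a 1,3-dioxin-4-one.

One swap separates the two: the ethyl member carries an ethyl group on C1 where the hydrogen member carries a hydrogen.

Left-hand side of each: two separate molecules. One is the same in both members, a chain running O3, C2, C7, C4, O10. C2 is the ketene carbon, double-bonded to O3 and to C7, and C4 is the ester carbon, double-bonded to O10 and bearing the phenoxy group. The other molecule is the carbonyl partner, with C1 double-bonded to O9: propanal in the ethyl member, formaldehyde in the hydrogen member.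

Right-hand side of each: one molecule holding a six-membered ring. Going round it, the atoms are C1, O10, C4, C7, C2, O9, and back to C1. Two new bonds are there: O10-C1 forms and C2-O9 forms. C1-O9 drops to a single bond, and so do O10-C4 and C7-C2. C4-C7 rises to a double bond.

The changed group sits directly on an atom whose bonds change. On the left, C1 is the carbonyl carbon and holds the ethyl group or a second hydrogen. On the right, C1 is the ring carbon between O9 and O10 and holds that same group. In the ethyl member's product C1 is drawn as a stereocentre.

Both reaction energies are defined alike: the difference between the separate, relaxed molecules of the two sides, with the left-hand side subtracted; the four numbers rest on the structures optimised at B3LYP-D3(BJ)/def2-SVP; neither the kind of energy nor the medium changes: each number is an electronic reaction energy in the gas phase; two reaction energies within 1.0 kcal/mol of each other are too close to call; otherwise the more negative one is named as the lower.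

At B3LYP-D3(BJ)/def2-SVP, -21.6 kcal/mol is computed as the reaction energy of the ethyl member, -25.2 kcal/mol as that of the hydrogen member; the hydrogen member's reaction energy is the lower of the two, by 3.6 kcal/mol.

For the reaction energy at ωB97M-V/def2-TZVP the calculation returns -21.1 kcal/mol for the ethyl member and -24.9 kcal/mol for the hydrogen member: a difference of 3.8 kcal/mol, and the hydrogen member lies lower.

Run the hydrogen member's reaction forwards and the ethyl member's backwards, on paper: the energy of that exchange is the hydrogen member's reaction energy less the ethyl member's.

The step from B3LYP-D3(BJ)/def2-SVP to ωB97M-V/def2-TZVP changes the reaction energy of the ethyl member by +0.5 kcal/mol and that of the hydrogen member by +0.3 kcal/mol: the difference goes from -3.6 kcal/mol to -3.8 kcal/mol, a change of 0.2 kcal/mol.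

From 468 reactions of this class 824 pairs were formed and counted: one reaction energy shifts by 1.3 kcal/mol and a pair's difference by 0.6 kcal/mol (median sizes); in eight pairs out of ten the difference changes by 1.4 kcal/mol at most; a lower member is named at B3LYP-D3(BJ)/def2-SVP in 551 pairs; at ωB97M-V/def2-TZVP that member stays lower in 472, gives way in 1, and the call is too close in 78; this pair is part of that count.

On a further pair from this class, estimate the difference at ωB97M-V/def2-TZVP by the one at B3LYP-D3(BJ)/def2-SVP; eight times out of ten the two lie within 1.4 kcal/mol; the lower member stays the lower in 472 of 551 pairs that can be ranked; the 0.6 kcal/mol of a difference compares with 1.3 kcal/mol for a reaction energy on its own: at least double; what is measured is the change of level, not the error of either level.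

This pair's own difference changes by 0.2 kcal/mol between the two settings, within the rule's 1.4 kcal/mol; at B3LYP-D3(BJ)/def2-SVP as at ωB97M-V/def2-TZVP, the lower reaction energy belongs to the hydrogen member.

How often such an estimate holds was counted on some computed cases of the class; for further cases it may hold less often.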